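What sits on and next to the reacting atoms can be read off the reaction as drawn: `[CH:8]#[N+:1][NH-:5].CC[C:7]#[C:6]C(=O)OC>>CC[c:7]1[nH:5][n:1][cH:8][c:6]1C(=O)OC`. As drawn, from left to right, this step is a 1,3-dipolar cycloaddition of a nitrile imine to an alkyne.

One reactant, `[CH:8]#[N+:1][NH-:5]`, is the unsubstituted nitrile imine. C8 carries one hydrogen and is joined to N1 by a triple bond. N1 is bonded to C8 and N5 alone and bears the formal positive charge, while N5 bears one hydrogen and the formal negative charge. No carbon substituent stands on any atom of this three-atom chain. The other reactant, `CC[C:7]#[C:6]C(=O)OC`, is an internal alkyne with different groups at its two ends. The methyl ester group sits on C6, with its carbonyl carbon bonded directly to that atom. The ethyl group sits on C7, joined through its methylene carbon.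

The drawing also fixes which end meets which. C8-C6 forms, so the carbon end of the chain joins the ester-bearing alkyne carbon. N5-C7 forms in the same step, so the nitrogen end joins the ethyl-bearing carbon. N1 takes no new partner. At the saddle point the five atoms C8, N1, N5, C7 and C6 form a ring. C8-N1 and C6-C7, each drawn as a triple bond, drop to double bonds in a Kekulé drawing of the product. N1-N5 is drawn as a single bond on both sides. Every atom of both reactants stands in the product, and the formal charges on N1 and N5 are gone.

The product holds a new five-membered ring, a pyrazole. In it C6 bears the ester group, C7 the ethyl group, C8 its hydrogen and N5 its hydrogen, and N1 bears no hydrogen.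

In this class two molecules meet at the saddle point; level, geometries and harmonic frequencies: B3LYP-D3(BJ)/def2-SVP, gas phase; both barriers count from the separated molecules. Zero-point energy is what a molecule's vibrations keep at absolute zero; a barrier takes in its change from starting point to saddle point. This reaction's barrier: 3.7 kcal/mol in electronic energy, 4.5 kcal/mol with zero-point energy; the correction is +0.8 kcal/mol. 108 reactions counted for the class: a median correction of +0.8 kcal/mol, four in five between +0.5 kcal/mol and +1.1 kcal/mol. For a further reaction of the class: its electronic barrier plus 0.8 kcal/mol, margin 0.3 kcal/mol: enough in at least four of five counted reactions. Here: 4.5 kcal/mol by the sum, 4.5 kcal/mol by the calculation: 0.0 kcal/mol apart, inside the margin.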